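Start with what is drawn. The nitrone is `CC(=O)/[CH:4]=[N+:9](/C)[O-:6]`. C4 carries a hydrogen and an acetyl group, and it is double-bonded to N9. N9 carries a methyl group and the formal positive charge. O6 is bonded to N9 and carries the formal negative charge. The alkyne is `C[C:5]#[C:2]c1ccccn1`. C5 carries a methyl group. C2 carries a pyridine ring, joined through the ring carbon next to the ring nitrogen.

So each partner has two different ends, and I can fix the fork now. Two new bonds form on each path. C4 must bond to one alkyne carbon, and O6 must bond to the other. Path 2 joins C4 to C2 and O6 to C5: `CC(=O)/[CH:4]=[N+:9](/C)[O-:6].C[C:5]#[C:2]c1ccccn1>>CC(=O)[C@@H:4]1[N:9](C)[O:6][C:5](C)=[C:2]1c1ccccn1`. Path 1 joins C4 to C5 and O6 to C2: `CC(=O)/[CH:4]=[N+:9](/C)[O-:6].C[C:5]#[C:2]c1ccccn1>>CC(=O)[C@H:4]1[N:9](C)[O:6][C:2](c2ccccn2)=[C:5]1C`.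

Either way the product holds a ring of five atoms: C4, N9, O6 and the two former alkyne carbons. C4-N9 drops to a single bond on both paths. The triple bond of the alkyne drops to a double bond on both paths. In the product of path 2, the pyridine ring stands on the ring carbon bonded to C4, and the methyl group stands on the carbon bonded to O6. In the product of path 1, those two groups have traded places.

Which way should it go from the structures alone? The forecaster reasoned that the acetyl group would make C4 the electrophilic end of the nitrone. The forecaster reasoned that C5 would carry the larger share of nucleophilic character, which is probably mistaken, as the electron-poor pyridine ring should make C5 the electrophilic end of the alkyne. The forecaster expected that C2 would best tolerate the bond to O6 because the attached ring should stabilise a developing positive charge, a premise that is probably mistaken too, as this ring is better at stabilising a negative charge. Path 1 would therefore pair the ends as both partners prefer, in the forecaster's view. Path 2 would bring the pyridine ring and the acetyl group to the same forming bond, and the forecaster thought that this would count against it. The forecaster thought that a weak attraction between the pyridine nitrogen and C4 could offset part of that penalty. The forecaster expected that path 1 would have the lower barrier by a gap that it named in advance.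

Now I need energies. The setting, unless another is named: electronic energy, ωB97M-V/def2-TZVP//B3LYP-D3(BJ)/def2-SVP, the gas phase, with a barrier measured from the separated molecules. On the order of the two paths, the blind forecast that path 1 would have the lower barrier does not hold: the barrier in electronic energy above the separated molecules at ωB97M-V/def2-TZVP//B3LYP-D3(BJ)/def2-SVP in the gas phase on path 2, 9.5 kcal/mol, is lower than that on path 1, 12.1 kcal/mol. The blind forecast of 2.5 kcal/mol for the gap by which path 1 would lie below the other, both barriers taken in electronic energy above the separated molecules at ωB97M-V/def2-TZVP//B3LYP-D3(BJ)/def2-SVP in the gas phase, came out 5.1 kcal/mol too large.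

I fix the result before going on. Path 2 is favoured over path 1, of the paths computed. In numbers, the barrier in electronic energy above the separated molecules at ωB97M-V/def2-TZVP//B3LYP-D3(BJ)/def2-SVP in the gas phase of path 1 lies 2.6 kcal/mol above that of path 2.

How do the two transition states compare? I need the terms for that. By bond order is meant the Wiberg bond order in the IAO basis, by charge the IAO charge, at B3LYP-D3(BJ)/def2-SVP. The transition state is early in both paths. On both paths the reacting atoms form a ring of five atoms at the transition state, and the carbonyl group on C4 is s-trans. The two paths are about the same in the mean share of their change in bond order that the two forming bonds have made, the charge on C4 and the charge on O6, all at the transition state.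

I move on to what differs. The synchronicity at the transition state of path 1, 0.85, is smaller than that at the transition state of path 2, 0.99.

Next I take the two alkyne carbons. Path 2 has -0.11 e on C2 at the transition state of path 2 and 0.04 e on C5. Path 1 has -0.05 e on C5 at the transition state of path 1 and -0.01 e on C2.

Now the two products. The reaction energy in electronic energy between the separate, relaxed molecules of the two sides at ωB97M-V/def2-TZVP//B3LYP-D3(BJ)/def2-SVP in the gas phase on path 1, -51.2 kcal/mol, is higher than that on path 2, -54.8 kcal/mol.

One more pair of barriers remains. The barrier in electronic energy above the separated molecules at B3LYP-D3(BJ)/def2-SVP in the gas phase on path 1, 7.6 kcal/mol, is higher than that on path 2, 6.0 kcal/mol.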